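`C=[C:4]([OH:6])[NH:3][C:7](=C)O`

Three bonds have to be made or broken, C7-O6, N3-C7 and C4-O6, in `C=[C:4]([OH:6])[NH:3][C:7](=C)O>>C=[C:7](O)[OH:6].C=[C:4]=[NH:3]`.

A class means here the same pattern of bonds that form, break or change their order, between the same elements; its members are steps of two public data sets, computed anew.

What is the reactant? It is a secondary amine: N3 carries one hydrogen and has two carbon neighbours, C4 and C7. The two arms on N3 are alike as drawn. C4 bears the hydroxyl group of O6 and, through a double bond, a methylene end. C7 bears a second hydroxyl group and, likewise through a double bond, a methylene end.

Which bonds change, and how? C7-O6 forms. N3-C7 breaks, and C4-O6 breaks. O6 thus changes its carbon: it is bonded to C4 on the left of the arrow and to C7 on the right. N3-C4 rises to a double bond.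

What comes out? One molecule gives two. In the first, C7 now bears two hydroxyl groups beside its methylene end. In the second, C4 now has two double bonds, one to its methylene carbon and one to N3.

What happens to the hydrogens? The drawn structures leave each where it stands: O6 keeps its hydrogen, and N3 keeps its own. Both methylene ends also keep their double bonds to C4 and C7.

What shape do the reacting atoms take at the saddle point? There C4, N3, C7 and O6 form a ring of four atoms.

Both barriers are electronic energies in the gas phase, counted from the minimum at the reactant end of the path, on geometries from B3LYP-D3(BJ)/def2-SVP.

Between B3LYP/def2-SVP and B3LYP-D3(BJ)/def2-SVP this step's barrier moves by -0.2 kcal/mol: from 87.7 kcal/mol to 87.5 kcal/mol. Eight of ten of the 143 steps of its class computed alike show a move between -1.0 kcal/mol and +0.3 kcal/mol, with a median of -0.3 kcal/mol: this step lies inside that span. Between B3LYP/def2-SVP and B3LYP-D3(BJ)/def2-SVP the class's median move is small, -0.3 kcal/mol: on a next step of this class computed alike it is the allowance that counts: 0.7 kcal/mol around the barrier at B3LYP/def2-SVP with the median added, as in eight of ten or more of these steps. For this step too the sum came within the allowance: 87.4 kcal/mol, 0.1 kcal/mol from its barrier at B3LYP-D3(BJ)/def2-SVP; with nothing added the two barriers lie 0.2 kcal/mol apart; this step is one of the 143 steps counted.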